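`C[C:8]1=[CH:3][CH:6]=[C:1](c2ccccc2F)[CH2:5][S:7](=O)(=O)[CH2:4]1`

C5-S7 and C4-S7 are the two bonds that have to break in this reaction: `C[C:8]1=[CH:3][CH:6]=[C:1](c2ccccc2F)[CH2:5][S:7](=O)(=O)[CH2:4]1>>C[C:8](/[CH:3]=[CH:6]\[C:1](c1ccccc1F)=[CH2:5])=[CH2:4].O=[S:7]=O`. And which bonds have to be made between new partners? None: every carbon-carbon link of the open chain on the right is already there in the reactant. Your task, then, is to read how the drawn bonds are rearranged along that chain.

What are the molecules? The reactant is a seven-membered ring holding one sulfur atom and six carbon atoms. Walk round it from the sulfur and you meet S7, C5, C1, C6, C3, C8 and C4, and C4 is joined back to S7. S7 carries two oxygen atoms, each drawn with a double bond. The ring has two carbon-carbon double bonds, C1-C6 and C3-C8. On the right you find two molecules. One is an open chain of six carbons, running C4, C8, C3, C6, C1, C5, with three double bonds. The other is S7 with its two oxygen atoms.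

The step drawn here, read from left to right, is a cheletropic loss of sulfur dioxide from a 2,7-dihydrothiepine 1,1-dioxide to a hexa-1,3,5-triene whose middle double bond is cis along the chain.

Now go through the step bond by bond. C5-S7 breaks, and C4-S7 breaks in the same step. S7 leaves the carbon skeleton, taking both of its oxygen atoms with it. C5-C1 rises to a double bond. C8-C4 rises to a double bond. C6-C3 rises to a double bond. C1-C6 drops to a single bond. C3-C8 drops to a single bond.

What sits at the reacting atoms? C5 and C4, the two carbons bonded to sulfur, are methylene groups, each with two hydrogens and no other substituent. In the product they are the two methylene ends of the chain. C1, the neighbour of C5, bears a fluorophenyl group, with the fluorine on the ring carbon adjacent to the one bonded to C1. C8, the neighbour of C4, bears a methyl group. C3 and C6 between them carry one hydrogen each. The two sides of the ring therefore differ as drawn: an aryl group stands next to C5 and a methyl group next to C4. Both groups stay on their carbons in the open chain.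

Counted from the minimum at the reactant end of the path, the energies are electronic, at B3LYP-D3(BJ)/def2-SVP in the gas phase; how far a bond has come is measured by the share made of its change in Wiberg bond order from end to end of the path.

22.2 kcal/mol up to the saddle point, +12.9 kcal/mol from end to end of the path.

The saddle point in numbers: C5-S7 2.16 Å (bond order 0.40) and C4-S7 2.52 Å (bond order 0.19).

62%: so far, on the mean, the two breaking bonds have come at the saddle point; over 106 steps of the class, computed alike, the median is 64%, and the middle eight tenths run from 59% to 67%: this step lies inside that span.

Of these steps the half with a reaction energy of +12.3 kcal/mol or under has its saddle points at a median of 63%, the other half at 65%: 2 points apart, the less uphill half the less far along, but step by step the tie is weak (a correlation of +0.47 between reaction energy and progress; under +0.50): in this class the two halves do not part clearly; this step is of the more uphill half.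

Three classes computed alike, in the order of their median reaction energies, each with that median and with the median of how far the bonds have come at its saddle points: a loss of carbon dioxide from a dioxazolone to an isocyanate (the Lossen type), 259 steps: -46.1 kcal/mol, 45%; a 6 pi electrocyclic ring closure, 176 steps: -22.7 kcal/mol, 40%; this step's class, 106 steps: +12.3 kcal/mol, 64%.

Within 5 points of the median of this step's class: there lie eight of ten or more of its steps, and so much a next step of the class has to allow for. With the geometries unchanged, a better level, ωB97M-V/def2-TZVP, gives this step a barrier of 38.8 kcal/mol and a reaction energy of +23.1 kcal/mol. At ωB97M-V/def2-TZVP the median reaction energy for this step's class would be about +22 kcal/mol in place of +12.3 kcal/mol.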